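`CC(C)(C)C1([S@@H+:8][SiH2-:2])CC1>>CC(C)(C)C1([S:8][SiH3:2])CC1`

`c1ccc(C2([S@H+:8][SiH2-:2])CC2)cc1>>c1ccc(C2([S:8][SiH3:2])CC2)cc1`

One class holds both reactions shown: taken from left to right as drawn, either one is a shift of a hydrogen from sulfur to silicon in the Lewis adduct of a silylene with a single thiol molecule, the second half of the insertion into the S-H bond, computed in the gas phase.

The single change between the two structures is one group: the tert-butyl member has a tert-butyl group where the phenyl member has a phenyl group. On the left-hand side of each reaction stands a three-membered carbon ring, and one ring carbon bears that group and also sulfur S8. S8 is drawn with a positive formal charge and carries hydrogen H8. It is also bonded to silicon Si2, which is drawn with a negative formal charge and carries two hydrogens. On the right-hand side stands a molecule with no formal charges: S8 has no hydrogen, and Si2 carries three hydrogens, the former H8 among them. In both members the Si2-H8 bond forms and the S8-H8 bond breaks. The varied group stands on the ring carbon bonded to S8, on the left-hand side and on the right-hand side. It is on no atom whose bonds change: it is on the neighbour of S8, and Si2 lies one atom beyond S8.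

Both reaction energies are defined alike: the difference between the reactant and the product, each at its lowest located minimum, with the left-hand side subtracted; two reaction energies within 1.0 kcal/mol of each other are too close to call; otherwise the more negative one is named as the lower; the four reaction energies are electronic energies, computed for the gas phase; structures are not part of the comparison: reactants and products are those optimised at B3LYP-D3(BJ)/def2-SVP for both levels.

The reaction energies at M06-2X/def2-TZVP are -43.9 kcal/mol (the tert-butyl member) and -45.8 kcal/mol (the phenyl member); the phenyl member's reaction energy is the lower of the two, by 1.9 kcal/mol.

At ωB97M-V/def2-TZVP the tert-butyl member shows a reaction energy of -43.4 kcal/mol, the phenyl member one of -45.2 kcal/mol; the two differ by 1.8 kcal/mol, with the phenyl member the lower.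

Subtracting the tert-butyl member's reaction energy from the phenyl member's gives the energy of a formal exchange: the phenyl member's reaction forwards, the tert-butyl member's backwards.

The tert-butyl member's reaction energy shifts by +0.5 kcal/mol between M06-2X/def2-TZVP and ωB97M-V/def2-TZVP; the phenyl member's shifts by +0.6 kcal/mol; that takes the difference from -1.9 kcal/mol to -1.8 kcal/mol: a change of 0.1 kcal/mol.

For this class the count runs over 123 pairs, which draw on 117 reactions: 0.1 kcal/mol is the median size of a difference's change, 0.6 kcal/mol that of a reaction energy's shift; in eight pairs out of ten the change is 0.3 kcal/mol or less; a lower member can be named at M06-2X/def2-TZVP in 66 pairs: at ωB97M-V/def2-TZVP the same member is lower in 60, the other in none, and the call is too close in 6; the pairs counted for the class include this pair.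

Looking ahead to the next pair of this class, take the difference as it stands at M06-2X/def2-TZVP and use that value at ωB97M-V/def2-TZVP: eight pairs out of ten stay within 0.3 kcal/mol; the ranking is kept in 60 of 66 ranked pairs; a difference changes by 0.1 kcal/mol in the median, a reaction energy on its own shifts by 0.6 kcal/mol: at least twice as much; the accuracy of either level is not what these counts test.

Held against that rule, this pair's difference changes by 0.1 kcal/mol, within the rule's 0.3 kcal/mol; the ranking is the same both times: the phenyl member lies lower at M06-2X/def2-TZVP and at ωB97M-V/def2-TZVP.

How often such an estimate holds was counted on some computed cases of the class; for further cases it may hold less often.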